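`CC(=O)[C:8](C)([CH:6]=O)[CH2:3][CH2:7]C`

Look at C8 in `CC(=O)[C:8](C)([CH:6]=O)[CH2:3][CH2:7]C>>CC(=O)[C:8](C)=[CH2:3].C[CH2:7][CH:6]=O`. It carries four carbon groups and no hydrogen: a methyl group, an acetyl group, a formyl group and a propyl chain. This step is classed by the bonds that change in it: a carbon-carbon bond forms, two carbon-carbon bonds break and a carbon-carbon single bond becomes a double bond; the other members are steps that start from one molecule, taken from two public data sets and computed anew, that share this pattern. Of a structure only the changing bonds, and which of them have an atom in common, decide on membership; 10 non-hydrogen atoms is the largest member's size.

Which atoms take part? There are four of them: C8, C6, C3 and C7. C6 is the formyl carbon: it holds its oxygen by a double bond, bears one hydrogen and is joined to C8. C3 is the methylene of the chain that is joined to C8. C7 is the neighbouring methylene of that chain, and it bears the terminal methyl group. The acetyl group is attached to C8 through its ketone carbon, which is no reacting atom.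

What has to happen to this one molecule, `C[CH2:7][CH2:3][C:8](C)([CH:6]=O)C(C)=O`? C6-C8 breaks, which parts the formyl carbon from the quaternary carbon. C7-C3 breaks, which cuts the chain between its two methylenes. C7-C6 forms, a new bond between the formyl carbon and the methylene with the methyl group. C8-C3 rises to a double bond. At the saddle point, the reacting atoms form a ring of four atoms.

What do you have at the end? Two molecules. In `[CH2:3]=[C:8](C)C(C)=O`, the new feature is the double bond between C8 and C3: C3 is now a terminal methylene, and the double bond stands next to the ketone carbonyl. In `C[CH2:7][CH:6]=O`, propanal, the new feature is the bond between C6 and C7: the aldehyde carbon C6 now bears the ethyl group that C7 heads.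

B3LYP-D3(BJ)/def2-SVP for energies, geometries and harmonic frequencies alike, an ideal gas at 298.15 K and 1 atm; in this class one molecule passes through the saddle point, and barriers count from the minimum at the reactant end of the path. To the electronic barrier are added the changes in zero-point energy and thermal enthalpy and the entropy term, which is minus the temperature times the change in entropy. The electronic barrier of this step, 81.4 kcal/mol, becomes 78.8 kcal/mol in free energy: the correction amounts to -2.6 kcal/mol. Counted over 406 of the class's steps, the correction has a median of -2.1 kcal/mol; the middle four fifths reach from -3.5 kcal/mol to -1.0 kcal/mol; the step told here lies inside that range. The rule to carry over: electronic barrier less 2.1 kcal/mol gives the barrier in free energy, within 1.4 kcal/mol for at least four in five counted steps. Applied here the rule yields 79.3 kcal/mol, the calculation 78.8 kcal/mol; that leaves 0.5 kcal/mol, which is inside the margin.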